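On the left of `C/[C:8](=[CH:9]/[C:1](CC#N)=[O:5])[O:7][SiH3:4]>>C[C:8](/[CH:9]=[C:1](/CC#N)[O:5][SiH3:4])=[O:7]`, the silyl group sits on O7, C8 bears the methyl group and a double bond to C9, and C1 is a ketone carbon carrying O5 and the cyanomethyl group. On the right, O5 bears the silyl group and C8 is the ketone carbon. O5-Si4 forms and O7-Si4 breaks. C1-C9 rises to a double bond and C8-O7 rises to a double bond, while O5-C1 drops to a single bond and C9-C8 drops to a single bond.

As drawn, from left to right, this step is a 1,5-shift of a silyl group between the two oxygens of a silyl enol ether of a 1,3-dicarbonyl compound.

From these structures one would expect silicon to pass between the oxygens while bound to both at once. The forecaster reasoned that silicon would take up a fifth ligand readily. It reasoned that the pi system of the backbone would stay continuous and that no charge would need to build up. It assumed that the shift would be facile with the smallest silyl group. For the energy of the step, the forecaster reasoned that the carbonyl and the cyano group would stand close together in the reactant and destabilise the ketone at C1. It expected the product to separate these two dipoles. The cyanomethyl group on the enol carbon should add an inductive stabilisation. Both effects should be small, and the product should lie slightly below the reactant.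

The level is ωB97M-V/def2-TZVP//B3LYP-D3(BJ)/def2-SVP in the gas phase and the energies are given in electronic energy, unless something else is named; a barrier is counted from the reactant at its lowest located minimum. For the climb to the saddle point, the calculation gives a barrier of 4.5 kcal/mol in electronic energy above the reactant at its lowest located minimum at ωB97M-V/def2-TZVP//B3LYP-D3(BJ)/def2-SVP in the gas phase. The blind forecast of 17.0 kcal/mol for the barrier in electronic energy above the reactant at its lowest located minimum at ωB97M-V/def2-TZVP//B3LYP-D3(BJ)/def2-SVP in the gas phase was 12.5 kcal/mol too high.

The bare electronic energy is one way of quoting this saddle point. The zero-point correction gives a barrier of 4.5 kcal/mol in electronic energy with zero-point energy above the reactant at its lowest located minimum at ωB97M-V/def2-TZVP//B3LYP-D3(BJ)/def2-SVP in the gas phase. Enthalpy brings a barrier of 3.9 kcal/mol in enthalpy above the reactant at its lowest located minimum at ωB97M-V/def2-TZVP//B3LYP-D3(BJ)/def2-SVP in the gas phase. The harmonic treatment of the vibrations then yields a barrier of 5.6 kcal/mol in free energy (harmonic, 1 atm) above the reactant at its lowest located minimum at ωB97M-V/def2-TZVP//B3LYP-D3(BJ)/def2-SVP in the gas phase. The treatment of low modes after Grimme places each vibration's entropy between that of a harmonic oscillator and that of a free rotor, the softer the vibration, the closer to the rotor, while zero-point energy and enthalpy stay harmonic. Applied to this step, it yields a barrier of 5.1 kcal/mol in free energy (low modes after Grimme, 1 atm) above the reactant at its lowest located minimum at ωB97M-V/def2-TZVP//B3LYP-D3(BJ)/def2-SVP in the gas phase. Changing the standard state in the harmonic treatment gives a barrier of 5.6 kcal/mol in free energy (harmonic, 1 M) above the reactant at its lowest located minimum at ωB97M-V/def2-TZVP//B3LYP-D3(BJ)/def2-SVP in the gas phase. The same change in the low-mode treatment gives a barrier of 5.1 kcal/mol in free energy (low modes after Grimme, 1 M) above the reactant at its lowest located minimum at ωB97M-V/def2-TZVP//B3LYP-D3(BJ)/def2-SVP in the gas phase.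

The level of theory is the next thing to vary: on the geometries optimised at B3LYP-D3(BJ)/def2-SVP, the saddle point's and those of the minima on both sides, the barrier in electronic energy above the reactant at its lowest located minimum in the gas phase comes to 5.4 kcal/mol at B3LYP-D3(BJ)/def2-SVP, 4.7 kcal/mol at B3LYP/6-31G(d), 4.5 kcal/mol at B3LYP-D3(BJ)/6-31G(d), 6.2 kcal/mol at ωB97X-D/6-311+G(d,p) and 4.5 kcal/mol at ωB97M-V/def2-TZVP. Taken one at a time, set against B3LYP-D3(BJ)/def2-SVP, B3LYP/6-31G(d)//B3LYP-D3(BJ)/def2-SVP moves the barrier, counted from the reactant at its lowest located minimum, by 0.7 kcal/mol, which counts as about the same, both in electronic energy in the gas phase. Next, set against B3LYP-D3(BJ)/def2-SVP, B3LYP-D3(BJ)/6-31G(d)//B3LYP-D3(BJ)/def2-SVP moves the barrier, counted from the reactant at its lowest located minimum, by 0.9 kcal/mol, which counts as about the same, both in electronic energy in the gas phase. Then, set against B3LYP-D3(BJ)/def2-SVP, ωB97X-D/6-311+G(d,p)//B3LYP-D3(BJ)/def2-SVP moves the barrier, counted from the reactant at its lowest located minimum, by 0.8 kcal/mol, which counts as about the same, both in electronic energy in the gas phase.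

The step leads to a 0.2 kcal/mol reaction energy in electronic energy between the minima at the two ends of the path at ωB97M-V/def2-TZVP//B3LYP-D3(BJ)/def2-SVP in the gas phase. The two sides also show a 0.2 kcal/mol reaction energy in electronic energy between the separate, relaxed molecules of the two sides at ωB97M-V/def2-TZVP//B3LYP-D3(BJ)/def2-SVP in the gas phase. The optimising level has a 0.7 kcal/mol reaction energy in electronic energy between the minima at the two ends of the path at B3LYP-D3(BJ)/def2-SVP in the gas phase. The blind forecast of -1.5 kcal/mol for the reaction energy in electronic energy between the separate, relaxed molecules of the two sides at ωB97M-V/def2-TZVP//B3LYP-D3(BJ)/def2-SVP in the gas phase was 1.7 kcal/mol too low, which counts as a hit.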